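`COC(=O)c1cc[c:8]([O:1][C:7](SC)=[S:4])cc1>>COC(=O)c1cc[c:8]([S:4][C:7](SC)=[O:1])cc1`

`CS[C:7](=[S:4])[O:1][c:8]1ccccc1>>CS[C:7]([S:4][c:8]1ccccc1)=[O:1]`

Each of the two reactions drawn here, read from left to right, is a 1,3 shift of an aryl group from oxygen to sulfur in O-aryl thiono compounds.

Common to both reactions is the reacting core: a central carbon, C7, carries a methylthio group, a double bond to the sulfur S4 and a single bond to the oxygen O1, and O1 is joined in turn to a benzene ring at C8. In the methoxycarbonyl member the molecule is a methyl benzoate with this oxygen substituent on its ring. In the hydrogen member the ring is a plain phenyl group. Both reactions make and break the same bonds: C8-S4 forms and C8-O1 breaks, which moves the aryl ring from oxygen to sulfur. C7-S4 drops to a single bond, and O1-C7 rises to a double bond. The one group that differs stands on the ring carbon directly across the ring from C8: the methoxycarbonyl member has its methoxycarbonyl group there, and the hydrogen member has a hydrogen atom. That ring carbon is neither a reacting atom nor a neighbour of one, and no bond to the group forms or breaks. In each product, C7 is a carbonyl carbon with O1 as its oxygen, and it bears the methylthio group and S4, which links it to the ring at C8. The product of the methoxycarbonyl member still carries its ester group across the ring from C8, and the product of the hydrogen member has a plain phenyl group on S4.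

The zero of both barriers is the reactant at its lowest located minimum; at 1.0 kcal/mol or less a gap counts as too close to call; one set of geometries, from the gas phase, serves both media; the barriers are given in electronic energy, all of them at B3LYP-D3(BJ)/def2-SVP.

In the gas phase one finds a barrier of 38.7 kcal/mol for the methoxycarbonyl member and of 40.4 kcal/mol for the hydrogen member: the methoxycarbonyl member has the lower barrier, by 1.7 kcal/mol.

In a conductor-like polarizable continuum model of acetonitrile the calculation gives 39.3 kcal/mol for the methoxycarbonyl member and 41.5 kcal/mol for the hydrogen member: the two lie 2.2 kcal/mol apart, and the methoxycarbonyl member has the lower barrier.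

The methoxycarbonyl member's barrier moves by +0.6 kcal/mol from the gas phase to the conductor-like model of acetonitrile, the hydrogen member's by +1.1 kcal/mol; taken as the hydrogen member's barrier less the methoxycarbonyl member's, the gap is +1.7 kcal/mol in the gas phase and +2.2 kcal/mol in the conductor-like model of acetonitrile, a move of 0.5 kcal/mol.

Taking the counted pairs of the class together, 160 pairs of 145 reactions, a barrier's move has a median size of 0.3 kcal/mol, a gap's move one of 0.2 kcal/mol, and eight of ten gaps move by no more than 0.6 kcal/mol; of the 41 pairs whose gap is called in the gas phase, the order in the conductor-like model of acetonitrile is the same in 31, the reverse in none and too close to call in 10; this pair is among those counted.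

Turning to a further pair of the class, the gap in the conductor-like model of acetonitrile is usually found within 0.6 kcal/mol of the gap in the gas phase; a single barrier moves further, though by less than twice as much: 0.3 kcal/mol in the median against 0.2 kcal/mol; the 0.6 kcal/mol comes from the spread of the gaps' moves and says nothing of the error of the continuum model.

The gap of this pair moves by 0.5 kcal/mol, which lies within the 0.6 kcal/mol that covers eight cases of ten; the order of the two holds, with the methoxycarbonyl member the lower in the gas phase as in the conductor-like model of acetonitrile.

How often such an estimate holds was counted on some computed cases of the class; for further cases it may hold less often.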